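The drawn structures set the problem: `[C@H](O)([C@H](C)O)C#CC#C[C@H]([CH:6]=[CH2:1])O.c1(ccc([C:5]#[N+:7][O-:4])cc1)F>>[C@H:6]1([C@@H](C#CC#C[C@@H](O)[C@@H](O)C)O)[O:4][N:7]=[C:5]([CH2:1]1)c1ccc(F)cc1`. The substrate is an open chain with three hydroxyl groups. A methyl group stands on the first carbinol carbon, a second carbinol carbon is next to it, and two triple bonds in a row link that carbon to a third carbinol carbon. This third carbinol carbon bears the vinyl group, whose internal carbon is C6 and whose terminal methylene is C1. In the fluorophenyl nitrile oxide, the ring carries fluorine para to C5. C5 is triply bonded to N7, which has a positive formal charge and bears O4 with a negative one. In the product, C1-C5 and C6-O4 are new bonds, C1-C6 becomes a single bond, and C5-N7 is drawn as a double bond. The product thus holds a five-membered ring that carries the fluorophenyl group and the carbinol side chain.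

This is a cycloaddition of a nitrile oxide to a terminal alkene.

The forecaster was shown the structures, the changing bonds, the method and what was asked, but no number. The forecaster expected both new bonds to form in one step at unequal rates. It reasoned that overlap between C5 and C1 would be better, and it expected C1-C5 to form ahead. The forecaster argued that C6 would be encumbered by its hydroxyl-bearing substituent. It expected the oxygen end of the dipole to form its bond late, and it expected C6-O4 to be the longer of the two new bonds at the saddle point. The forecaster reasoned that a strongly exothermic step would have an early transition state. It thought the vinyl group would behave as a simple olefin, cut off from the diyne by the carbinol carbon. The forecaster argued that bending the linear dipole would cost distortion energy. It reasoned that early orbital interaction would repay this cost only in part.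

The source of both energies and geometries is a neural network potential, OrbMol v2. The potential aims to copy ωB97M-V/def2-TZVPD. A small network taught on like steps at the potential's target DFT level corrected both geometries and energies. Throughout, gas-phase electronic energy is meant, counted from the complex of both partners. For the height of this step, the calculation shows an 18.2 kcal/mol barrier. The blind guess of 15.5 kcal/mol for the barrier lay 2.7 kcal/mol too low. The step as a whole comes with a -42.2 kcal/mol reaction energy, between the minima at either end. The start is one located arrangement of the partners, in one conformer, which need not be the lowest.

Bond orders (Wiberg) and charges were computed with GFN2-xTB. Across the two reacting molecules, the substrate has given up electron density at the transition state, and the fluorophenyl nitrile oxide has taken up electron density at the transition state. Among the drawn bonds, the computation finds a C1-C6 bond order of 1.66 at the saddle, a C5-N7 bond order of 2.07 and an N7-O4 bond order of 1.34. The two new bonds there show a C1-C5 bond order of 0.29 and a C6-O4 bond order of 0.21.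

The ring of the product has C1-C5 at 1.51 Å at the product end of the path and C6-O4 measuring 1.44 Å at the end of the path. The computed saddle point shows a C1-C5 distance of 2.14 Å. The forecast of 2.24 Å for C1-C5 was 0.10 Å too long. The carbon-oxygen bond of the same structure has a C6-O4 distance of 2.26 Å at the saddle point. The guess of 2.46 Å for C6-O4 turned out 0.20 Å too long. The drawing leaves out a hydrogen bond from a hydroxyl hydrogen of the substrate to O4, present at the start and at the transition state.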